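What could the forecaster see, and what not? It had the structures, the bonds that change, the level and the medium, and it lacked every number of the calculation. The reaction as drawn is `O=c1o[cH:2][cH:8][cH:5][cH:3]1.C[C:9](c1ccc(F)cc1)=[CH2:6]>>C[C@@:9]1(c2ccc(F)cc2)[C@H:2]2OC(=O)[C@H:3]([CH:5]=[CH:8]2)[CH2:6]1`. The step drawn here, read from left to right, is a Diels-Alder reaction of a 2-pyrone with an alkene. Partner A is `O=c1[cH:3][cH:5][cH:8][cH:2]o1`, which bears C2, C3, C5 and C8, and partner B is `[CH2:6]=[C:9](C)c1ccc(F)cc1`, which bears C6 and C9.

Start with what the drawing settles. Two bonds form, C3-C6 and C2-C9. C2 is the ring carbon joined to the ring oxygen, and C3 is the ring carbon joined to the carbonyl carbon. C9 carries the methyl group and the fluorophenyl ring, while C6 is a bare methylene. In the product, C5-C8 is the double bond of the new ring, and C6-C9 has dropped to a single bond.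

What did the forecaster make of this? The forecaster reasoned that the lactone carbonyl would make the ring a fairly electron-poor diene. It judged the alkene only mildly electron-rich, and it judged the frontier gap moderate. It expected a price for losing the stabilisation of the ring and another for building a quaternary carbon at C9. The forecaster concluded that these costs would lift the barrier. The forecaster reasoned that C6 would be the nucleophilic end since positive character left on C9 should be stabilised by the aryl ring and the methyl group. It thought C9 encumbered by those two groups. It expected C3-C6 to be well advanced at the transition state, and it expected C2-C9 to stay long. It expected only a modest release of energy on forming the bridged lactone, so the transition state should sit midway along the path.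

Each of those claims needs testing, and the test needs a real saddle point to begin with. Is there one, and what kind of path does it lie on? The optimised structure has a single imaginary frequency of 484i cm-1, and the path runs in one stage. What does that mode do to the two forming bonds? Of the stretching of the two forming bonds in the imaginary mode, C3-C6 makes up 50%.

Next come the distances, bond by bond. The calculation finds C3-C6 at 2.10 Å at the transition state. The forecast of 2.08 Å for C3-C6 is 0.02 Å shorter than the calculated value and counts as a hit. The same structure also has C2-C9 at 2.28 Å. The forecast of 2.62 Å for C2-C9 is 0.34 Å longer than the calculated value. For scale, the path supplies C3-C6 at 1.56 Å at the product end of the path and C2-C9 at 1.57 Å.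

A distance alone leaves open how much bonding is present, so a second measure is needed. By bond order is meant the Wiberg bond order in the IAO basis, by charge the IAO charge, at B3LYP-D3(BJ)/def2-SVP. The saddle point carries C3-C6 with a bond order of 0.46 at the transition state and C2-C9 with a bond order of 0.33. The ring of partner A shows C5-C8 with a bond order of 1.49, C3-C5 with a bond order of 1.31 and C8-C2 with a bond order of 1.36. Partner B contributes C6-C9 with a bond order of 1.38. How far have the new bonds travelled? C3-C6 has covered 48% of the way to its product bond order, and C2-C9 has covered 36% of the way to its product bond order. The two forming bonds have made 42% of their change in bond order on average. As for the place of the saddle point along the path, the blind forecast that the transition state would be central holds: the transition state is central.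

That leaves the energy, and here several quantities have to be kept apart. The level is ωB97X-D/def2-TZVP//B3LYP-D3(BJ)/def2-SVP in the gas phase and the energies are given in enthalpy, unless something else is named; a barrier is counted from the separated molecules. What does the whole step deliver? Across the two sides the calculation arrives at a reaction energy of -19.7 kcal/mol in enthalpy between the separate, relaxed molecules of the two sides at ωB97X-D/def2-TZVP//B3LYP-D3(BJ)/def2-SVP in the gas phase. What does it take to bend the two molecules into shape? The electronic distortion energy of partner B at B3LYP-D3(BJ)/def2-SVP in the gas phase, 14.5 kcal/mol, is smaller than that of partner A, 23.7 kcal/mol. What comes back once they meet? Against that cost stands an electronic interaction energy of -21.9 kcal/mol between the two distorted partners at the transition state at B3LYP-D3(BJ)/def2-SVP in the gas phase. One height for the climb is a barrier in electronic energy above the separated molecules at B3LYP-D3(BJ)/def2-SVP in the gas phase that comes to 16.4 kcal/mol. The height that the question asks for is a barrier in enthalpy above the separated molecules at ωB97X-D/def2-TZVP//B3LYP-D3(BJ)/def2-SVP in the gas phase that comes to 24.5 kcal/mol. The blind forecast of 24.0 kcal/mol for the barrier in enthalpy above the separated molecules at ωB97X-D/def2-TZVP//B3LYP-D3(BJ)/def2-SVP in the gas phase lies 0.5 kcal/mol under the calculated value and counts as a hit.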